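The forecaster pictured one ring and one movement on seeing this drawing. The step as drawn is `CO[C:4]1=[C:9](C=O)[CH2:3][O:1][C:8](=O)[CH2:7]1>>CO[C:4]([C:9](C=O)=[CH2:3])=[CH2:7].O=[C:8]=[O:1]`. As drawn, from left to right, this step is a retro-hetero-Diels-Alder loss of carbon dioxide from a 3,6-dihydro-2-pyranone to a diene.

Start with the left side. The ring holds six atoms, in the order O1, C8, C7, C4, C9 and C3. C4 carries a methoxy group, C9 carries a formyl group, and a double bond joins these two carbons. C8 is the carbonyl carbon, while C3 and C7 are both methylene carbons. Two bonds break, C7-C8 and C3-O1. C7-C4 and C9-C3 rise to double bonds, C4-C9 drops to a single bond, and O1-C8 rises to a double bond in the departing carbon dioxide.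

The forecaster reasoned that six electrons would move around this ring in one shift. It thought the allylic bond C3-O1 was intrinsically weaker than C7-C8. It reasoned that growing conjugation with the formyl-bearing carbon would assist that cleavage. C7-C8 was expected to lag. Both bonds should be stretched at the transition state and still short of broken. The forecaster judged that the product diene would be only moderately stabilised relative to the ring. It thought the methoxy and formyl groups would help a little. The forecaster inferred its figure for the barrier from these two judgments. The forecaster also expected a step close to thermoneutral in electronic energy, so it reasoned that the transition state would stand roughly midway between reactant and products.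

Now the optimised structures, beginning with the carbon-carbon bond. The calculation starts with C7-C8 measuring 1.53 Å at the reactant end of the path, and the saddle point has C7-C8 measuring 1.74 Å at the transition state. The forecast of 2.22 Å for C7-C8 was 0.48 Å too long. On the oxygen side of the ring, the path begins with C3-O1 measuring 1.44 Å at the reactant end of the path and then reaches C3-O1 measuring 2.23 Å at the transition state. The forecast of 2.10 Å for C3-O1 was 0.13 Å too short, which counts as a hit.

How far has each bond come at that point? Charges are IAO charges and bond orders are Wiberg bond orders in the IAO basis, at B3LYP-D3(BJ)/def2-SVP. The two breaking bonds show a C7-C8 bond order of 0.65 at the transition state and a C3-O1 bond order of 0.25. The carbon framework of the ring shows a C7-C4 bond order of 1.22, a C9-C3 bond order of 1.50 and a C4-C9 bond order of 1.23. The bond bound for carbon dioxide shows an O1-C8 bond order of 1.51. The ring oxygen carries a charge of -0.32 e on O1 at the reactant end of the path and then a charge of -0.45 e on O1 at the transition state. C7-C8 has made 32% of its change in bond order, and C3-O1 has made 73% of its change in bond order. The two breaking bonds have made 52% of their change in bond order on average. The blind forecast that the transition state would be central holds: the transition state is central. As for the sequence, along the path C3-O1 changes before C7-C8. The path has a single stage.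

Then the energies. Barriers are counted from the minimum at the reactant end of the path; unless something else is named they are given in electronic energy, in the gas phase, at ωB97M-V/def2-TZVP//B3LYP-D3(BJ)/def2-SVP. For the whole step the calculation has a 0.3 kcal/mol reaction energy in electronic energy between the minima at the two ends of the path at ωB97M-V/def2-TZVP//B3LYP-D3(BJ)/def2-SVP in the gas phase. Next comes the medium around the molecule: going from the gas phase to a conductor-like polarizable continuum model of acetonitrile at B3LYP-D3(BJ)/def2-SVP, in electronic energy, lowers the barrier, counted from the reactant at its lowest located minimum, by 1.9 kcal/mol. With the second continuum model, going from the gas phase to the SMD (solvation model based on density) continuum model of acetonitrile at B3LYP-D3(BJ)/def2-SVP, in electronic energy, moves the barrier, counted from the reactant at its lowest located minimum, by 1.0 kcal/mol, which counts as about the same. How high is the climb itself across the methods? The barrier in electronic energy above the minimum at the reactant end of the path in the gas phase, always with the saddle point and the minima on both sides as optimised at B3LYP-D3(BJ)/def2-SVP, comes to 33.8 kcal/mol at B3LYP-D3(BJ)/def2-SVP, 30.8 kcal/mol at B3LYP-D3(BJ)/def2-TZVP, 38.0 kcal/mol at M06-2X/6-311+G(d,p), 36.4 kcal/mol at PBE0-D3(BJ)/def2-TZVP and 37.3 kcal/mol at ωB97M-V/def2-TZVP. The blind forecast of 38.0 kcal/mol for the barrier in electronic energy above the minimum at the reactant end of the path at ωB97M-V/def2-TZVP//B3LYP-D3(BJ)/def2-SVP in the gas phase was 0.7 kcal/mol too high, which counts as a hit.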